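Which bonds have to be made in `[F:7][C:3][F:2].CN(C)C(=O)C(C)(C)[C:4]#[CH:1]>>CN(C)C(=O)C(C)(C)[C:4]1=[CH:1][C:3]1([F:7])[F:2]`? Two, C3-C1 and C3-C4, and both start from the same atom, C3. As drawn, from left to right, this step is an addition of a singlet carbene to an alkyne (a cyclopropene forms).

What is the carbene? It is difluorocarbene, `[F:7][C:3][F:2]`: C3 is a neutral carbon that carries F7 and F2 and, as drawn, has those two bonds alone. And its partner? That is `[CH:1]#[C:4]C(C)(C)C(=O)N(C)C`, a terminal alkyne whose triple bond joins C1 and C4. C1 is the open end of the alkyne and bears one hydrogen. C4 bears a carbon with two methyl groups, and that same carbon carries the carbonyl of a dimethylamide group. You can count along the chain: the carbonyl carbon stands two bonds away from C4.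

What do you get when C3 is bonded to both alkyne carbons? You get `CN(C)C(=O)C(C)(C)[C:4]1=[CH:1][C:3]1([F:7])[F:2]`, with a new three-membered ring of C1, C3 and C4, in which C1-C4 is a double bond. C3 is now a ring carbon bearing F7 and F2, C1 bears its hydrogen, and C4 bears the carbon with the two methyl groups.

Electronic energies in the gas phase, barriers from the separated molecules; both levels on geometries from B3LYP-D3(BJ)/def2-SVP. From M06-2X/def2-TZVP to ωB97M-V/def2-TZVP this step's barrier goes from 11.3 kcal/mol to 13.1 kcal/mol: by +1.8 kcal/mol. Computed alike, 112 steps of its class show a median move of +1.6 kcal/mol; the middle eight tenths reach from +1.0 kcal/mol to +1.9 kcal/mol: this step lies inside that span. What carries over to a next step computed alike is the barrier at M06-2X/def2-TZVP plus the class's median, with an allowance of 0.6 kcal/mol, as an estimate of the barrier at ωB97M-V/def2-TZVP: in eight of ten cases or more a counted step stayed within the allowance. The bare distance between this step's two barriers is 1.8 kcal/mol; after the median is added the sum, 12.9 kcal/mol, stands 0.2 kcal/mol away, within the allowance. This step belongs to the 112 steps counted.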